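What would one make of these two molecules at first sight? The forecaster reasoned that a four-membered exchange of a single bond against a double bond should be intrinsically costly.

Which bonds must change? The reactants are `[H]/N=[CH:3]\[CH:5]=O` and `C/[CH:6]=[CH:9]\N`, and the product is `[H]/N=[CH:3]\[CH:6](C)[CH:9](N)[CH:5]=O`. C5-C3 breaks. C9-C5 forms, and C6-C3 forms. The four reacting atoms make a ring of four at the transition state.

What did the forecaster think would soften the cost? The forecaster argued that the amino group should push electron density onto C6. It reasoned that C3 should attract that density, since C3 is doubly bonded to nitrogen and sits next to the formyl group. The forecaster therefore expected C6-C3 to be the tighter of the two new contacts at the transition state. It thought that C9 would take on positive charge beside its amino group, and that C5 would carry formyl-anion character. The forecaster concluded that C9-C5 should close only once C5-C3 was largely broken, so that C9-C5 should still be long.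

Where did it place the transition state? The forecaster judged that the skeletal reorganisation would have to be under way, so it expected a central transition state.

And the height? The forecaster expected a high barrier, and it thought that the push and pull of the substituents would moderate it.

What does the geometry at the saddle point look like? The calculation gives lengths of 1.69 Å for C9-C5 and 2.24 Å for C6-C3 and 1.83 Å for C5-C3 at the transition state. Of the two new contacts, C9-C5 at the transition state, 1.69 Å, is shorter than C6-C3, 2.24 Å.

How far has each bond changed? A word on definitions: bond orders are Wiberg bond orders in the IAO basis and charges are IAO charges, at B3LYP-D3(BJ)/def2-SVP on the data set's geometries. The calculation gives a C9-C5 bond order of 0.67 at the transition state and a C6-C3 bond order of 0.25. For the breaking bond it gives a C5-C3 bond order of 0.56, and for the former double bond a C9-C6 bond order of 1.14. In shares of the change, C9-C5 stands at 70% of its change in bond order, and C6-C3 stands at 25% of its change in bond order. For the breaking bond, C5-C3 stands at 45% of its change in bond order. Across the set, on average the three forming and breaking bonds stand at 47% of their change in bond order.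

Where does the charge sit? The calculation puts 0.17 e on C5 and -0.05 e on C9. These charges do not bear out the forecaster's guess of a positive C9 and an anion-like C5.

How are the energies counted? Throughout, barriers are counted from the separate reactants, each as the data set optimised it on its own; unless something else is named they are given in electronic energy, in the gas phase, at B3LYP-D3/TZVP. Bond orders and charges are ours, at B3LYP-D3(BJ)/def2-SVP on the geometries of the RGD1 data set; the energies are that set's own, at B3LYP-D3/TZVP; the set assigned the saddle point to this reaction with a trained classifier, and it reports no path followed from it at a DFT level.

How high is the barrier? The calculation gives a barrier in electronic energy at B3LYP-D3/TZVP in the gas phase (above the separate reactants, each as the data set optimised it on its own) that comes to 60.3 kcal/mol.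

What of the two sides? The calculation gives a -22.4 kcal/mol reaction energy in electronic energy at B3LYP-D3/TZVP in the gas phase (between the molecules of the two sides, each as the data set optimised it on its own). For the way back it gives a reverse barrier of 82.8 kcal/mol in electronic energy at B3LYP-D3/TZVP in the gas phase (above the product as the data set optimised it on its own).

Now the verdicts, item by item. On the contact at the formyl carbon: the blind forecast of 2.40 Å for C9-C5 at the transition state was 0.71 Å too long. On the contact at the imine carbon: the forecast of 2.05 Å for C6-C3 was 0.19 Å too short. On the position of the saddle point: the blind forecast that the transition state would be central holds: the saddle point is central. On the height: the blind forecast of 45.0 kcal/mol for the barrier in electronic energy at B3LYP-D3/TZVP in the gas phase (above the separate reactants, each as the data set optimised it on its own) was 15.3 kcal/mol too low.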